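A synthetic chemist starts from the drawing, and so did the forecaster. The forecaster could see the structures and the bonds that change, but it had no energy, distance or bond order from the calculation. The step as drawn is `CC(=O)/[C:3](=[CH:4]\COC[CH:1]=[CH2:9])[CH:7]=[CH2:8]>>CC(=O)[C:3]1=[CH:7][CH2:8][CH2:9][C@H:1]2COC[C@@H:4]21`. As drawn, from left to right, this step is an intramolecular Diels-Alder reaction.

Read the drawing from one end to the other. The diene runs from C4 through C3 and C7 to C8, and the acetyl group stands on C3. The alkene is the terminal C1-C9 unit of the ether arm. A chain of methylene, oxygen and methylene links C4 to C1. Two bonds form, C4-C1 and C8-C9. In the drawing, C3-C7 rises to a double bond. C4-C3, C7-C8 and C1-C9 each drop to a single bond. The product has a six-membered carbon ring fused to a five-membered ring that holds the ether oxygen.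

The forecaster reasoned that neither partner was strongly activated. It reasoned that the acetyl group gave no useful pairing because it sat on the diene. The forecaster judged that the short tether would have to carry the reaction. It also expected the tether to force a skewed approach in the trans arrangement. The forecaster concluded that the barrier would be that of a thermal cycloaddition of unactivated partners. It expected C4-C1 to be the shorter of the two new bonds at the saddle point because the chain held those carbons close. It expected C8-C9 to be the longer one because those free ends had to swing into place. The forecaster pictured both bonds as moderately formed and the diene as only starting to lose its conjugation. It concluded that the transition state would sit about midway along the path.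

Now to the calculation. This path runs through a saddle point with a trans ring fusion. The bond on the tethered side comes up for inspection now, and the optimised structure has a C4-C1 distance of 2.16 Å at the transition state. The forecast of 2.15 Å for C4-C1 came out 0.01 Å too short, which counts as a hit. Across the ring, at the free ends, the same structure has a C8-C9 distance of 2.37 Å. The forecast of 2.35 Å for C8-C9 came out 0.02 Å too short, which counts as a hit. For comparison, the path closes with a C4-C1 distance of 1.53 Å at the product end of the path and a C8-C9 distance of 1.54 Å.

Next come charges and bond orders. Here the bond orders are of Wiberg's kind, in the IAO basis and the charges are IAO charges, at B3LYP-D3(BJ)/def2-SVP. The calculation has C4 with a charge of -0.08 e at the reactant end of the path beside C4 with a charge of -0.08 e at the transition state. The alkene carbon that bonds to it has C1 with a charge of -0.14 e at the reactant end of the path beside C1 with a charge of -0.15 e at the transition state. The other diene end has C8 with a charge of -0.28 e at the reactant end of the path beside C8 with a charge of -0.27 e at the transition state. Its alkene partner has C9 with a charge of -0.28 e at the reactant end of the path beside C9 with a charge of -0.26 e at the transition state.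

How far have the bonds come at the saddle point? The two new ones show C4-C1 with a bond order of 0.36 and C8-C9 with a bond order of 0.31. Along the old diene the computed values are C4-C3 with a bond order of 1.40, C3-C7 with a bond order of 1.30 and C7-C8 with a bond order of 1.58. The old alkene shows C1-C9 with a bond order of 1.53. C4-C1 stands at 36% of its change in bond order, and C8-C9 stands at 31% of its change in bond order. On average the two forming bonds stand at 34% of their change in bond order. The blind forecast that the transition state would be central does not hold: the saddle point is early. The path has a single stage.

That leaves the energy. Here the level is ωB97X-D/def2-TZVP//B3LYP-D3(BJ)/def2-SVP in the gas phase, energies are told in electronic energy and a barrier is measured from the minimum at the reactant end of the path, save where something else is named. Over the whole step the calculation gives a -44.3 kcal/mol reaction energy at ωB97X-D/def2-TZVP//B3LYP-D3(BJ)/def2-SVP in the gas phase, in electronic energy, between the minima at the two ends of the path. How high is the climb to the saddle point? With the saddle point and the minima on both sides kept as optimised at B3LYP-D3(BJ)/def2-SVP, the barrier in electronic energy above the minimum at the reactant end of the path in the gas phase comes to 15.9 kcal/mol at B3LYP-D3(BJ)/def2-SVP, 20.2 kcal/mol at B3LYP/6-31G(d), 20.3 kcal/mol at M06-2X/def2-TZVP, 14.4 kcal/mol at PBE0-D3(BJ)/def2-TZVP and 21.9 kcal/mol at ωB97X-D/def2-TZVP. The blind forecast of 27.0 kcal/mol for the barrier in electronic energy above the minimum at the reactant end of the path at ωB97X-D/def2-TZVP//B3LYP-D3(BJ)/def2-SVP in the gas phase came out 5.1 kcal/mol too high.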